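The discussion begins at the reactant end of the path, with one species and the change drawn for it: `C[BH-:7](C)[N+:4](C1OCCO1)=[CH2:1]>>C[B:7](C)[N:4](C1OCCO1)[CH3:1]`. On the left of the arrow, boron B7 carries two methyl groups and the hydrogen H7, and it is bonded to nitrogen N4. The formal charges are minus on B7 and plus on N4. N4 bears the methylene carbon C1 through a double bond, and it also bears a carbon of a five-membered ring that holds two oxygen atoms. That carbon stands between the two oxygens of the ring. On the right of the arrow both formal charges are gone, the former H7 is bonded to C1, and C1 has become a methyl group on N4. B7 has four neighbours on the left and three on the right, whereas N4 has three on each side. The ring and the two methyl groups on B7 are drawn alike on both sides.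

The step drawn here, read from left to right, is a hydride shift from boron to carbon in the Lewis adduct of a borane and an imine. The step starts from the Lewis adduct of the borane and the imine, and the B-N bond stays; this calculation treats that adduct alone, in the gas phase.

The drawing names the bonds at stake. H7-C1 forms and B7-H7 breaks, in the same step. C1-N4 drops to a single bond, and B7-N4 is drawn as a single bond on both sides of the arrow. Two matters stay open in the drawing: the place of the transition state on the path, and the height of its barrier. Both call for the calculation.

The charges are IAO charges and the bond orders are of Wiberg's kind, in the IAO basis. Unless something else is named, an energy here is an electronic energy at B3LYP-D3(BJ)/def2-SVP in the gas phase, and a barrier is counted from the minimum at the reactant end of the path. The path has a single stage.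

Where does the transition state lie? The transition state lies at 21% of the stretch of the path in which the bonds change. The atom to watch is H7, with its two partners C1 and B7: at 21% of the stretch of the path in which the bonds change the electronic energy at B3LYP-D3(BJ)/def2-SVP in the gas phase is 24.8 kcal/mol above the minimum at the reactant end of the path, with H7-C1 at 1.97 Å (bond order 0.10), B7-H7 at 1.27 Å (0.78).

How high is this barrier? The path has a barrier in electronic energy above the minimum at the reactant end of the path at B3LYP-D3(BJ)/def2-SVP in the gas phase that comes to 24.8 kcal/mol. Beside it stands a barrier in electronic energy above the minimum at the reactant end of the path at ωB97M-V/def2-TZVP//B3LYP-D3(BJ)/def2-SVP in the gas phase that comes to 24.1 kcal/mol.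

How far have the bond changes come at this transition state? Judged by how far the bond changes have come at the transition state, 14% on average (under 40% early, over 60% late), the transition state is early; the per cent of the stretch says where it lies on the way, which is another measure.

Then the eye returns to H7-C1 and B7-H7: at 76% of the stretch of the path in which the bonds change the electronic energy at B3LYP-D3(BJ)/def2-SVP in the gas phase is 0.4 kcal/mol below the minimum at the reactant end of the path, with H7-C1 at 1.16 Å (bond order 0.76), B7-H7 at 1.68 Å (0.14). The point at 76% of that stretch is not the path's end: its energy stands 39.8 kcal/mol above the minimum at the product end of the path. The step as a whole carries a reaction energy of -40.2 kcal/mol in electronic energy between the minima at the two ends of the path at B3LYP-D3(BJ)/def2-SVP in the gas phase.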